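Start with what the drawing hands you: `C[C:7](=[CH2:4])/[CH:3]=[CH:1]/COC/[CH:8]=[CH:6]/Cl>>C[C:7]1=[CH:3][C@H:1]2COC[C@H:8]2[C@H:6](Cl)[CH2:4]1`. C7 carries a methyl group and sits next to the terminal methylene C4. C6 carries a chlorine. Between C1 and C8 runs a tether, two methylene groups with an oxygen between them.

Which bonds have to change? Two new bonds form: C4-C6 and C1-C8. C7-C3 rises to a double bond, while C4-C7, C3-C1 and C6-C8 each drop to a single bond. The product, as drawn, has a six-membered carbon ring fused to a five-membered ring that holds the oxygen. As drawn, from left to right, this step is an intramolecular Diels-Alder reaction. The saddle point of this path has a cis ring fusion.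

What barrier would you guess from these structures alone? The forecaster reasoned that a lone chlorine is a weak helper, so the barrier should resemble that of plain hydrocarbon partners. It thought the tether would hold the two reacting ends near each other at low cost. It reasoned that the methyl group on C7 would mildly enrich the diene.

And the energy of the whole step? The forecaster reasoned that turning two pi bonds into two sigma bonds should pay strongly. It expected the new five-membered ring and the cis fusion to take a little of that back. It also expected the lost conjugation of the chlorine at C6 to trim the gain.

Now you need a convention. What follows is electronic energy at ωB97M-V/def2-TZVP on geometries from B3LYP-D3(BJ)/def2-SVP in the gas phase, with each barrier counted from the reactant at its lowest located minimum, wherever nothing else is named.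

So how high is the barrier? The calculation arrives at a barrier of 29.1 kcal/mol at ωB97M-V/def2-TZVP//B3LYP-D3(BJ)/def2-SVP in the gas phase, in electronic energy, above the reactant at its lowest located minimum. The blind forecast of 27.0 kcal/mol for the barrier in electronic energy above the reactant at its lowest located minimum at ωB97M-V/def2-TZVP//B3LYP-D3(BJ)/def2-SVP in the gas phase was 2.1 kcal/mol too low.

But where do you start counting? Begin where the path itself begins, and you get a barrier of 26.5 kcal/mol at ωB97M-V/def2-TZVP//B3LYP-D3(BJ)/def2-SVP in the gas phase, in electronic energy, above the minimum at the reactant end of the path.

What happens if you keep the geometries and change the method? With the saddle point and the minima on both sides kept as optimised at B3LYP-D3(BJ)/def2-SVP, the barrier in electronic energy above the reactant at its lowest located minimum in the gas phase comes to 24.1 kcal/mol at B3LYP-D3(BJ)/def2-SVP, 26.1 kcal/mol at M06-2X/6-31G(d), 29.3 kcal/mol at M06-2X/def2-TZVP, 22.2 kcal/mol at PBE0-D3(BJ)/def2-SVP and 29.1 kcal/mol at ωB97M-V/def2-TZVP. Set each against the geometry's own level, one at a time. Take the small basis first: from B3LYP-D3(BJ)/def2-SVP to M06-2X/6-31G(d)//B3LYP-D3(BJ)/def2-SVP the barrier, counted from the reactant at its lowest located minimum, rises by 2.0 kcal/mol; both barriers are in electronic energy in the gas phase. Next, from B3LYP-D3(BJ)/def2-SVP to M06-2X/def2-TZVP//B3LYP-D3(BJ)/def2-SVP the barrier, counted from the reactant at its lowest located minimum, rises by 5.2 kcal/mol; both barriers are in electronic energy in the gas phase. For the third comparison, from B3LYP-D3(BJ)/def2-SVP to PBE0-D3(BJ)/def2-SVP//B3LYP-D3(BJ)/def2-SVP the barrier, counted from the reactant at its lowest located minimum, falls by 1.9 kcal/mol; both barriers are in electronic energy in the gas phase.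

And if you surround the molecule with a continuum solvent? The barrier, counted from the reactant at its lowest located minimum, moves by 0.1 kcal/mol on the way from the gas phase into a conductor-like polarizable continuum model of toluene, at B3LYP-D3(BJ)/def2-SVP, in electronic energy: the two values count as about the same. Next, the barrier, counted from the reactant at its lowest located minimum, moves by 0.2 kcal/mol on the way from the gas phase into the SMD (solvation model based on density) continuum model of toluene, at B3LYP-D3(BJ)/def2-SVP, in electronic energy: the two values count as about the same. Then, the barrier, counted from the reactant at its lowest located minimum, moves by 0.3 kcal/mol on the way from the gas phase into a conductor-like polarizable continuum model of acetonitrile, at B3LYP-D3(BJ)/def2-SVP, in electronic energy: the two values count as about the same. Finally, the barrier, counted from the reactant at its lowest located minimum, moves by 0.4 kcal/mol on the way from the gas phase into the SMD (solvation model based on density) continuum model of acetonitrile, at B3LYP-D3(BJ)/def2-SVP, in electronic energy: the two values count as about the same.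

Where does the step lead? The path has a reaction energy of -46.2 kcal/mol at ωB97M-V/def2-TZVP//B3LYP-D3(BJ)/def2-SVP in the gas phase, in electronic energy, between the minima at the two ends of the path. The geometry's own level yields a reaction energy of -43.0 kcal/mol at B3LYP-D3(BJ)/def2-SVP in the gas phase, in electronic energy, between the minima at the two ends of the path. The whole step shows a reaction energy of -43.7 kcal/mol at ωB97M-V/def2-TZVP//B3LYP-D3(BJ)/def2-SVP in the gas phase, in electronic energy, between the reactant and the product, each at its lowest located minimum. The blind forecast of -35.0 kcal/mol for the reaction energy in electronic energy between the reactant and the product, each at its lowest located minimum at ωB97M-V/def2-TZVP//B3LYP-D3(BJ)/def2-SVP in the gas phase was 8.7 kcal/mol too high.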